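`C[CH:2]=[C:9]=O.COC(C[CH:4]=[O:6])OC`

C2 of the ketene `C[CH:2]=[C:9]=O` bears a methyl group and one hydrogen and is doubly bonded to C9, which carries the terminal oxygen. In `COC(C[CH:4]=[O:6])OC`, C4 is the aldehyde carbon: it bears one hydrogen and a methylene group, and it is doubly bonded to O6. That methylene group leads on to a carbon bearing two methoxy groups. The two molecules join to give `COC(C[C@H:4]1[O:6][C:9](=O)[C@@H:2]1C)OC`, which holds a four-membered ring of three carbons and one oxygen. In the reaction C2-C4 and C9-O6 form, while C2-C9 and C4-O6 each drops to a single bond. In the product C2 keeps its methyl group, C4 keeps its side chain, and C9 keeps its terminal oxygen as a carbonyl group.

From these structures one would expect the aldehyde group to be polarised, with O6 as its nucleophilic end and C4 as its electrophilic end. The forecaster reasoned that C9 would be the electron-poor centre of the ketene and that O6 would attack it. It reasoned that the new carbon-oxygen bond would push negative charge onto C2. The forecaster argued that this charge would then close C2-C4 onto C4. The forecaster concluded that C9-O6 would change before C2-C4. The forecaster expected a path in two stages through one saddle point, with the ring closure coming beyond that saddle point. The forecaster expected a central transition state. It assumed that neither partner would be activated and guessed a value for the barrier from that.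

The path from the complex of the two partners to the product can now be followed. The level is B3LYP-D3(BJ)/def2-SVP in the gas phase and the energies are given in electronic energy, unless something else is named; a barrier is counted from the complex of the two partners. Charges are IAO charges and bond orders are Wiberg bond orders in the IAO basis. The quantities to watch are the distances C2-C4 and C9-O6 and their bond orders. At 1% of the stretch of the path in which the bonds change the electronic energy at B3LYP-D3(BJ)/def2-SVP in the gas phase is 9.5 kcal/mol above the complex of the two partners, with C2-C4 at 2.77 Å (bond order 0.03), C9-O6 at 2.25 Å (0.08).

Where does the transition state lie? The transition state comes at 37% of the stretch of the path in which the bonds change. The blind forecast that the transition state would be central holds: judged by how far the bond changes have come, the transition state is central. For that saddle point the calculation gives a barrier in electronic energy above the complex of the two partners at B3LYP-D3(BJ)/def2-SVP in the gas phase that comes to 22.6 kcal/mol. The same saddle point carries a barrier in electronic energy above the complex of the two partners at ωB97M-V/def2-TZVP//B3LYP-D3(BJ)/def2-SVP in the gas phase that comes to 26.3 kcal/mol. For the height of the barrier, the blind forecast of 27.0 kcal/mol for the barrier in electronic energy above the complex of the two partners at B3LYP-D3(BJ)/def2-SVP in the gas phase lies 4.4 kcal/mol over the calculated value.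

Beyond the saddle point the two new contacts are again the place to look. At 49% of the stretch of the path in which the bonds change the electronic energy at B3LYP-D3(BJ)/def2-SVP in the gas phase is 20.5 kcal/mol above the complex of the two partners, with C2-C4 at 2.29 Å (bond order 0.51), C9-O6 at 1.50 Å (0.77). At which places on the path does each new bond reach the middle of its change? C9-O6 is half changed at 35% of the stretch of the path in which the bonds change, and C2-C4 is half changed at 48% of that stretch. As for the sequence, the blind forecast that C9-O6 would change before C2-C4 along the path has the numbers leaning in its favour: they put C9-O6 ahead, though not by enough on every measure for a firm call. The profile as a whole remains to be described. The forecast that the path would run in two stages does not hold: the path has a single stage.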